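Which molecules stand on the two sides of the step `CC(C)[C@:9](C)([CH3:6])[Se@@:3](C)=[O:7]>>CC(C)[C:9](C)=[CH2:6].C[Se:3][OH:7]`, and which bonds change?

In `CC(C)[C@:9](C)([CH3:6])[Se@@:3](C)=[O:7]`, C9 carries an isopropyl group, a methyl group, the methyl carbon C6 with its hydrogen H6, and Se3; besides C9, Se3 carries a methyl group of its own and the doubly bonded oxygen O7.

As drawn, from left to right, this step is a selenoxide syn elimination.

The product side holds two molecules. The alkene `CC(C)[C:9](C)=[CH2:6]` has the isopropyl group and a methyl group on C9 and ends in the methylene carbon C6. The second molecule, `C[Se:3][OH:7]`, has Se3 bonded to its methyl group and to O7, and O7 bears the former H6. H6 passes from C6 to O7: H6-O7 is the new bond and H6-C6 is gone. C9-Se3 breaks, and C6-C9 rises to a double bond. The bond between selenium and oxygen is drawn double on the left and single on the right.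

The geometries come from B3LYP-D3(BJ)/def2-SVP and stay the same at both levels; each reaction energy is taken between the separate, relaxed molecules of the two sides; the comparison is of electronic energies in the gas phase.

For this step the calculation gives a reaction energy of -7.8 kcal/mol at B3LYP/def2-SVP and of 2.1 kcal/mol at B3LYP-D3(BJ)/def2-SVP; the shift is +9.9 kcal/mol; the reaction energy's sign turns between the two levels.

Among the 99 steps counted for this class, the shift has its median at +8.2 kcal/mol; +6.4 kcal/mol to +11.7 kcal/mol holds eight of ten; among those counted, this step lies inside that span.

With a further step of this class in hand, add 8.2 kcal/mol to its reaction energy at B3LYP/def2-SVP to estimate the one at B3LYP-D3(BJ)/def2-SVP, usually to within 3.5 kcal/mol, as far as that span reaches from the median; such a margin covers the move from one level to the other and says nothing of the error left at the second.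

Applied to this step, the rule turns -7.8 kcal/mol into 0.4 kcal/mol (plus 8.2 kcal/mol); at B3LYP-D3(BJ)/def2-SVP the calculation gives 2.1 kcal/mol, 1.7 kcal/mol away, inside the margin.

How often such an estimate holds was counted on some computed cases of the class; for further cases it may hold less often.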